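The forecaster in this case could see the drawn structures and the bonds that change; it could see no number from the calculation. The step as drawn is `N1(c2nsnc2C)CC[C@H](N2CCC(CC2)c2nc[cH:9][cH:2][c:6]2OC)CCC1.[C:7](F)(F)F>>C1CC[C@H](CCN1c1c(C)nsn1)N1CCC(C2=NC=[CH:9][C@H:2]([C:6]2OC)[C:7](F)(F)F)CC1`. The step is an addition of a small carbon radical to a ring carbon of a six-membered aromatic ring.

The reacting ring of the substrate holds one nitrogen. In that ring C6 carries a methoxy group, and C2 lies between C6 and C9 and bears a hydrogen. On the product side C2 carries the trifluoromethyl group as well as its hydrogen, and C6 is drawn as the radical centre. One bond forms, C2-C7, and the ring bonds C6-C2 and C2-C9 drop to single bonds.

The forecaster pictured the trifluoromethyl radical as strongly electron-poor and highly reactive, and it reasoned that such a radical should add readily to an arene. The ring nitrogen would by itself be expected to slow this attack. The forecaster argued that the methoxy oxygen should offset that by stabilising the developing radical at C6. The forecaster judged that the distant amine and thiadiazole groups would matter only weakly. Long-range attraction was expected to offset part of the cost of disturbing the ring. From this the forecaster concluded that the barrier would be positive and the transition state early. An early transition state would leave the forming bond long, well beyond a normal carbon-carbon single bond.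

The neural network potential OrbMol v2 produced both energies and geometries. For the numbers below, the scale is gas-phase electronic energy, from the separated molecules.

The addition of the radical to C2 faces a barrier that comes to 2.4 kcal/mol; the blind forecast of 3.5 kcal/mol for the barrier proved 1.1 kcal/mol too high. The overall balance of the step is a reaction energy that comes to -21.8 kcal/mol between the separate, relaxed molecules of both sides. The path started from one initial conformer.

Now the ring around C2. The calculation finds C6-C2 of length 1.38 Å at the start of the path and C2-C9 at 1.39 Å at the path's start. Next come C6-C2 at 1.41 Å in the transition structure and C2-C9 at 1.42 Å in the transition state. The third picture has a C6-C2 length of 1.50 Å at the end of the path and C2-C9 at 1.50 Å at the path's product end.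

What remains is the new bond between the ring and the trifluoromethyl carbon. The optimised structures give C2-C7 of length 1.54 Å at the product end. Set against it stands C2-C7 at 2.17 Å at the transition state; the forecast of 2.33 Å for C2-C7 was 0.16 Å too long. The potential aims to copy ωB97M-V in def2-TZVPD. A fit to DFT on similar steps raised the energy of the separated reactants by four tenths of a kcal/mol.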